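On the left of `C/[N:4]=[N+:9](\C)[N-:3]C(=O)C(F)(F)F.C1CC1[CH:2]=[CH2:5]>>C[N:4]1[N:9](C)[N:3](C(=O)C(F)(F)F)[C@@H:2](C2CC2)[CH2:5]1`, methyl groups sit on N4 and N9, a trifluoroacetyl group sits on N3, a cyclopropyl group sits on C2, and C5 is a methylene end.

The step drawn here, read from left to right, is a 1,3-dipolar cycloaddition of an azimine to an alkene.

What are the two molecules on the left? The azimine `C/[N:4]=[N+:9](\C)[N-:3]C(=O)C(F)(F)F` is an open chain of three nitrogens, running N4, N9, N3, with a double bond drawn between N4 and N9. N9 carries the formal positive charge and N3 carries the formal negative charge. The alkene `[CH2:5]=[CH:2]C1CC1` is vinylcyclopropane, and its double bond joins C2 and C5.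

What stands on the right? The product `C[N:4]1[CH2:5][C@H:2](C2CC2)[N:3](C(=O)C(F)(F)F)[N:9]1C` is one neutral molecule built on a saturated five-membered ring of three nitrogens and two carbons. Around that ring the atoms run N4, N9, N3, C2, C5 and back to N4.

Which bonds are new, and which are gone? Two bonds are new on the product side: N4-C5 forms and N3-C2 forms. Each end of the nitrogen chain is now tied to one alkene carbon. The two drawn double bonds are gone: N4-N9 drops to a single bond and C5-C2 drops to a single bond.

What else differs in the drawing? The formal charges on N9 and N3 are absent from the product. C2 is drawn there as a stereocentre.

The two reaction energies told here are taken between the separate, relaxed molecules of the two sides, as the product side's energy less the reactant side's; the class is one in which two molecules become one; the level is B3LYP-D3(BJ)/def2-SVP in the gas phase, for geometries and harmonic frequencies too.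

This step has an electronic reaction energy of -47.2 kcal/mol; with zero-point energy it stands at -42.6 kcal/mol: a correction of +4.6 kcal/mol.

Zero-point energy is what vibrations hold even at absolute zero; one molecule made from two has more vibrations than the two had together.

Class aside, over 22,029 computed steps in which two molecules become one, none larger than 28 non-hydrogen atoms, around a median of +4.5 kcal/mol, four in five of the corrections lie from +3.4 kcal/mol to +5.6 kcal/mol; for a similar step of a class not counted here: add 4.5 kcal/mol to its electronic reaction energy; margin 1.1 kcal/mol. That count is mostly of cycloadditions, though, and a whole class of any kind can lie outside its margin.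

Among 232 counted steps of this class the median correction is +4.6 kcal/mol; +4.2 kcal/mol to +5.1 kcal/mol holds four in five; this step's own correction lies inside that range.

Knowing the class sharpens the estimate: add 4.6 kcal/mol to the electronic reaction energy of a further step to reach the one with zero-point energy, margin 0.5 kcal/mol, as far as that range reaches from the median; what the margin covers is the correction's spread, not the error of a reaction energy.

The coarser rule, worked on this step, gives -42.7 kcal/mol where the calculation has -42.6 kcal/mol: 0.1 kcal/mol apart, inside the coarser rule's margin of 1.1 kcal/mol.

The class's rule on this step: -47.2 kcal/mol plus 4.6 kcal/mol gives -42.6 kcal/mol, which is the computed value to the tenth; on this step the class's rule is the closer of the two.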